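Which bonds change in the step `C[Se@:5](=[O:4])[C:1](C)(C)[CH2:2]C1CCC1>>C[Se:5][OH:4].C[C:1](C)=[CH:2]C1CCC1`, and what stands on each side of it? As drawn, from left to right, this step is a selenoxide syn elimination.

On the left stands one molecule. Its selenium, Se5, carries a methyl group, the oxygen O4 through a drawn double bond, and the carbon C1. Next to selenium, C1 bears two methyl groups and is joined to C2. C2 is a methylene carbon: it holds H2, a second hydrogen and a cyclobutyl ring. The chain that links the hydrogen to the oxygen runs H2, C2, C1, Se5, O4.

On the right stand two molecules. One is a selenium compound in which Se5 bears a methyl group and O4, and O4 bears the former H2. The other is an alkene: C1 carries two methyl groups, and C2 carries one hydrogen and the cyclobutyl ring.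

The H2-O4 bond is new on the product side, and H2 passes from C2 to O4. The H2-C2 bond and the C1-Se5 bond are gone. C2-C1 rises to a double bond. The selenium-oxygen link, drawn double on the left, is drawn single on the right. No atom on either side has a drawn formal charge.

All energies are electronic energies in the gas phase; each reaction energy is taken between the separate, relaxed molecules of the two sides; the geometries come from B3LYP-D3(BJ)/def2-SVP and stay the same at both levels. The reaction energy of this step is -9.5 kcal/mol at B3LYP/def2-SVP, 1.6 kcal/mol at B3LYP-D3(BJ)/def2-SVP; that is a shift of +11.1 kcal/mol; the reaction energy's sign turns between the two levels. Over 99 counted steps of this class, the median shift is +8.2 kcal/mol and eight of ten fall between +6.4 kcal/mol and +11.7 kcal/mol; this step, one of those counted, lies inside that span. Given a further step of the class, its reaction energy at B3LYP/def2-SVP plus 8.2 kcal/mol stands for the one at B3LYP-D3(BJ)/def2-SVP; 3.5 kcal/mol is the margin (how far that span reaches from its median); what the margin covers is the shift's spread among the counted steps, not the error of either level. For this step the rule yields -9.5 kcal/mol plus 8.2 kcal/mol, that is -1.3 kcal/mol; the value computed at B3LYP-D3(BJ)/def2-SVP is 1.6 kcal/mol; the two values lie 2.9 kcal/mol apart, inside the margin.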